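Question: for the rearrangement `c1cc(/[CH:9]=[CH:8]\[CH2:1][O:3][CH:4]=[CH2:5])co1>>c1cc([C@H:9]([CH2:5][CH:4]=[O:3])[CH:8]=[CH2:1])co1`, how high is the barrier when one set of optimised structures is evaluated at several levels of theory?

Answer. The bond to be made is C5-C9, which forms between the terminal vinyl carbon and the carbon that bears the furan ring. The bond to be given up is O3-C1, which breaks at the allylic methylene group. The four bonds in between adjust as drawn. C4-O3 rises to a double bond, giving the aldehyde. C1-C8 rises to a double bond, giving the new vinyl group. C5-C4 drops to a single bond. C8-C9 drops to a single bond. The reactant `[CH2:5]=[CH:4][O:3][CH2:1]/[CH:8]=[CH:9]\c1ccoc1` thus turns into `[CH2:1]=[CH:8][C@@H:9]([CH2:5][CH:4]=[O:3])c1ccoc1`, with C9 as a new stereocentre. At the saddle point the reacting atoms form a ring of six atoms, and its shape is a boat. The saddle point and the minima on both sides were optimised at B3LYP-D3(BJ)/def2-SVP in the gas phase; every other level is a single point on those structures.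

What is open? How high is the barrier at the level of the geometries? What does each of the other levels give for it, and by how much does each differ from the level of the geometries?

The convention comes before any energy: barriers are counted from the reactant at its lowest located minimum; unless something else is named they are given in electronic energy, in the gas phase, at B3LYP-D3(BJ)/def2-SVP. For this saddle point, with the saddle point and the minima on both sides kept as optimised at B3LYP-D3(BJ)/def2-SVP, the barrier in electronic energy above the reactant at its lowest located minimum in the gas phase comes to 33.7 kcal/mol at B3LYP-D3(BJ)/def2-SVP, 41.8 kcal/mol at M06-2X/def2-TZVP, 35.7 kcal/mol at PBE0-D3(BJ)/def2-TZVP, 40.4 kcal/mol at ωB97M-V/def2-TZVP, 38.8 kcal/mol at ωB97X-D/6-311+G(d,p) and 39.8 kcal/mol at ωB97X-D/def2-TZVP.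

The reaction energies are a separate matter. At the level of the geometries the calculation yields a reaction energy in electronic energy between the separate, relaxed molecules of the two sides at B3LYP-D3(BJ)/def2-SVP in the gas phase that comes to -11.9 kcal/mol. The next level taken has a reaction energy in electronic energy between the separate, relaxed molecules of the two sides at M06-2X/def2-TZVP//B3LYP-D3(BJ)/def2-SVP in the gas phase that comes to -11.1 kcal/mol. Then comes a reaction energy in electronic energy between the separate, relaxed molecules of the two sides at PBE0-D3(BJ)/def2-TZVP//B3LYP-D3(BJ)/def2-SVP in the gas phase that comes to -12.8 kcal/mol. A further single point shows a reaction energy in electronic energy between the separate, relaxed molecules of the two sides at ωB97M-V/def2-TZVP//B3LYP-D3(BJ)/def2-SVP in the gas phase that comes to -14.1 kcal/mol. The remaining two levels share a name but differ in basis set; one has a reaction energy in electronic energy between the separate, relaxed molecules of the two sides at ωB97X-D/6-311+G(d,p)//B3LYP-D3(BJ)/def2-SVP in the gas phase that comes to -15.4 kcal/mol. The other has a reaction energy in electronic energy between the separate, relaxed molecules of the two sides at ωB97X-D/def2-TZVP//B3LYP-D3(BJ)/def2-SVP in the gas phase that comes to -14.1 kcal/mol.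

Now the shifts of the barrier, in the same order of levels. Going from B3LYP-D3(BJ)/def2-SVP to M06-2X/def2-TZVP//B3LYP-D3(BJ)/def2-SVP, in electronic energy in the gas phase, raises the barrier, counted from the reactant at its lowest located minimum, by 8.1 kcal/mol. Going from B3LYP-D3(BJ)/def2-SVP to PBE0-D3(BJ)/def2-TZVP//B3LYP-D3(BJ)/def2-SVP, in electronic energy in the gas phase, raises the barrier, counted from the reactant at its lowest located minimum, by 2.0 kcal/mol. Going from B3LYP-D3(BJ)/def2-SVP to ωB97M-V/def2-TZVP//B3LYP-D3(BJ)/def2-SVP, in electronic energy in the gas phase, raises the barrier, counted from the reactant at its lowest located minimum, by 6.7 kcal/mol. Going from B3LYP-D3(BJ)/def2-SVP to ωB97X-D/6-311+G(d,p)//B3LYP-D3(BJ)/def2-SVP, in electronic energy in the gas phase, raises the barrier, counted from the reactant at its lowest located minimum, by 5.2 kcal/mol. Going from B3LYP-D3(BJ)/def2-SVP to ωB97X-D/def2-TZVP//B3LYP-D3(BJ)/def2-SVP, in electronic energy in the gas phase, raises the barrier, counted from the reactant at its lowest located minimum, by 6.2 kcal/mol.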